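Which bonds have to be made and broken in `CO[Si](OC)(OC)[C:2](=[CH2:1])[CH2:3][Se@@:7](C)=[O:9]>>CO[Si](OC)(OC)[C:2]([CH2:1][O:9][Se:7]C)=[CH2:3]`? The step drawn here, read from left to right, is a [2,3]-sigmatropic rearrangement of an allylic sulfoxide or selenoxide (the Mislow-Evans type). You make C1-O9 and you break C3-Se7. What do you find at the reacting atoms of the reactant? C1 is a terminal methylene, double-bonded to C2. C2 carries a silicon atom with three methoxy groups. C3 is a methylene, joined to C2 by a single bond and to Se7. Se7 bears a methyl group, is drawn double-bonded to O9, and has its configuration drawn as a defined one. What else has to change in the drawing? C2-C3 rises to a double bond, C1-C2 drops to a single bond, and Se7-O9 drops to a single bond. And the product, `[CH2:3]=[C:2]([CH2:1][O:9][Se:7]C)[Si](OC)(OC)OC`? C3 is now a terminal methylene on the new double bond, and C1 bears O9, which bears Se7 with its methyl group. At the saddle point, the reacting atoms form a ring of five atoms. The geometries come from B3LYP-D3(BJ)/def2-SVP; the barriers, electronic energies in the gas phase, count from the reactant at its lowest located minimum. From M06-2X/def2-TZVP to ωB97M-V/def2-TZVP this step's barrier goes from 17.4 kcal/mol to 17.0 kcal/mol: by -0.4 kcal/mol. The 115 steps of its class computed alike show +0.5 kcal/mol in the median for that change, eight of ten between -0.2 kcal/mol and +1.0 kcal/mol: this step lies under the lower end of that span. A small median move, +0.5 kcal/mol: the allowance is what to mind; what carries over to a next step computed alike is the barrier at M06-2X/def2-TZVP plus the class's median, with an allowance of 0.7 kcal/mol, as an estimate of the barrier at ωB97M-V/def2-TZVP: it held in eight of ten or more of these steps. Left as it stands, this step's 17.4 kcal/mol at M06-2X/def2-TZVP lies 0.4 kcal/mol from its barrier at ωB97M-V/def2-TZVP; once the median is added the distance is 0.9 kcal/mol (the sum: 17.9 kcal/mol): outside the allowance; for this one step adding the median widens the miss. This step is not among the 115 steps counted.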